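`C[c:2]1[n:5][n:7][n:9](-c2ccc(-c3cccc(Cl)c3)cc2)[n:4]1`

A: Start with the ring as drawn. It has five members. C2 carries a methyl group, and N9 carries a biaryl group with a chlorine on its outer ring. N4 joins C2 to N9, and N5 and N7 form the other side of the ring.

B: And the reaction itself?

A: Here it is: `C[c:2]1[n:5][n:7][n:9](-c2ccc(-c3cccc(Cl)c3)cc2)[n:4]1>>C[C:2]#[N+:4][N-:9]c1ccc(-c2cccc(Cl)c2)cc1.[N:5]#[N:7]`.

B: Which bonds go?

A: C2-N5 and N9-N7 break. N5 and N7 leave as dinitrogen, and N7-N5 is drawn triple there. C2-N4 is drawn triple in the other product.

As drawn, from left to right, this step is a loss of dinitrogen from a 2,5-disubstituted tetrazole to a nitrile imine.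

B: What should the structures lead one to expect for the climb?

A: The forecaster reasoned that opening a delocalized ring would cost a lot. It thought the methyl group on C2 would give only weak help. The forecaster expected the biaryl group to spread negative charge from N9 and to lower the barrier a little.

B: And the end of the step?

A: The forecaster reasoned that the new triple bond of dinitrogen would roughly offset the lost delocalization. It reasoned that the nitrile imine would be a high-energy species, so the step should end uphill in electronic energy.

B: Then to the numbers. On what footing?

A: The level is ωB97M-V/def2-TZVP//B3LYP-D3(BJ)/def2-SVP in the gas phase and the energies are given in electronic energy, unless something else is named; a barrier is counted from the minimum at the reactant end of the path.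

B: How high is the saddle point?

A: The calculation finds a 46.5 kcal/mol barrier in electronic energy above the minimum at the reactant end of the path at ωB97M-V/def2-TZVP//B3LYP-D3(BJ)/def2-SVP in the gas phase. The blind forecast of 38.0 kcal/mol for the barrier in electronic energy above the minimum at the reactant end of the path at ωB97M-V/def2-TZVP//B3LYP-D3(BJ)/def2-SVP in the gas phase was 8.5 kcal/mol too low.

B: What do other levels give on the same structures?

A: Keeping the structures of the saddle point and of the minima on both sides as B3LYP-D3(BJ)/def2-SVP gave them, the barrier in electronic energy above the minimum at the reactant end of the path in the gas phase is 38.7 kcal/mol at B3LYP-D3(BJ)/def2-SVP, 38.0 kcal/mol at B3LYP/6-31G(d), 47.1 kcal/mol at PBE0-D3(BJ)/def2-SVP and 46.5 kcal/mol at ωB97M-V/def2-TZVP.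

B: Take them one at a time against the geometry's own level.

A: In electronic energy in the gas phase, the change from B3LYP-D3(BJ)/def2-SVP to B3LYP/6-31G(d)//B3LYP-D3(BJ)/def2-SVP moves the barrier, counted from the minimum at the reactant end of the path, by 0.7 kcal/mol, which counts as about the same.

B: And the next one?

A: In electronic energy in the gas phase, the change from B3LYP-D3(BJ)/def2-SVP to PBE0-D3(BJ)/def2-SVP//B3LYP-D3(BJ)/def2-SVP raises the barrier, counted from the minimum at the reactant end of the path, by 8.4 kcal/mol.

B: Where does the step lead?

A: It ends with a 19.9 kcal/mol reaction energy in electronic energy between the minima at the two ends of the path at ωB97M-V/def2-TZVP//B3LYP-D3(BJ)/def2-SVP in the gas phase. As for the balance of the two ends, the blind forecast of 10.0 kcal/mol for the reaction energy in electronic energy between the minima at the two ends of the path at ωB97M-V/def2-TZVP//B3LYP-D3(BJ)/def2-SVP in the gas phase was 9.9 kcal/mol too low. The same two minima carry a 17.9 kcal/mol reaction energy in electronic energy between the minima at the two ends of the path at B3LYP-D3(BJ)/def2-SVP in the gas phase.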